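Notes to self: one group changed, nothing else. The reaction as drawn: `O=c1o[cH:3][c:4](C(F)(F)F)[cH:8][cH:9]1.C[C:6]#[C:5]C>>C[C:6]1=[C:5](C)[C@@H:3]2OC(=O)[C@H:9]1[CH:8]=[C:4]2C(F)(F)F`. One partner is a six-membered ring with one ring oxygen and a carbonyl group. The other partner is `C[C:6]#[C:5]C`, with a methyl group on each alkyne carbon. Reading the labels: C3 carries the ring oxygen and a hydrogen, C9 carries a hydrogen and sits next to the carbonyl carbon, and C5 and C6 each carry their methyl group. Two bonds form, C9-C6 and C3-C5, and C3 and C9 end up as bridgeheads. Around the ring, C8-C4 rises to a double bond, while C9-C8 and C4-C3 drop to single bonds; in the alkyne, C5-C6 drops from a triple to a double bond.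

The change is the group on C4: trifluoromethyl in `O=c1[cH:9][cH:8][c:4](C(F)(F)F)[cH:3]o1`, methyl in `C[c:4]1[cH:8][cH:9]c(=O)o[cH:3]1`. C4 forms no new bond itself. It stands right next to C3, one end of the forming C3-C5, and C8 lies between it and C9.

The forecaster pictured an alkyne with only alkyl groups meeting a ring that would be the electron-poor component. It reasoned that the trifluoromethyl group would pull the ring's empty orbital down toward the alkyne's filled orbital. It expected the same group to weaken the ring delocalization that would have to be given up. The methyl group was expected to do the opposite on both counts. The forecaster concluded that the trifluoromethyl member should have the lower barrier and guessed a size for the gap.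

Energies are given in electronic energy at ωB97M-V/def2-TZVP//B3LYP-D3(BJ)/def2-SVP in the gas phase, unless something else is named, and a barrier is counted from the separated molecules. Direction first: the blind forecast that the trifluoromethyl member would have the lower barrier holds: the barrier in electronic energy above the separated molecules at ωB97M-V/def2-TZVP//B3LYP-D3(BJ)/def2-SVP in the gas phase for the trifluoromethyl member, 23.3 kcal/mol, is lower than that for the methyl member, 25.0 kcal/mol. The blind forecast of 3.0 kcal/mol for the gap by which the trifluoromethyl member would lie below the other, both barriers taken in electronic energy above the separated molecules at ωB97M-V/def2-TZVP//B3LYP-D3(BJ)/def2-SVP in the gas phase, came out 1.3 kcal/mol too large, which counts as a hit. Member against member, the barrier in electronic energy above the separated molecules at ωB97M-V/def2-TZVP//B3LYP-D3(BJ)/def2-SVP in the gas phase of the methyl member lies 1.7 kcal/mol above that of the trifluoromethyl member.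

Now the transition states, starting at the atoms around C4. Bond orders are Wiberg bond orders in the IAO basis and charges are IAO charges, at B3LYP-D3(BJ)/def2-SVP. The transition state is early in both members. C3, the reacting atom beside the changed group, has a charge of 0.11 e on C3 at the transition state of the trifluoromethyl member and a charge of 0.09 e on C3 at the transition state of the methyl member. How far have C3-C5 and C9-C6 come, and what sits on C9, C6 and C5? The two members are about the same in the mean share of their change in bond order that the two forming bonds have made, the charge on C9, the charge on C6, the charge on C5 and the synchronicity, all at the transition state.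

The step ends at `CC1=C(C)[C@@H]2OC(=O)[C@H]1C=C2C(F)(F)F` on the trifluoromethyl side and `CC1=C[C@H]2C(=O)O[C@@H]1C(C)=C2C` on the methyl side. The reaction energy in electronic energy between the separate, relaxed molecules of the two sides at ωB97M-V/def2-TZVP//B3LYP-D3(BJ)/def2-SVP in the gas phase for the trifluoromethyl member, -39.1 kcal/mol, and that for the methyl member, -38.8 kcal/mol, are about the same.

Final check on the two barriers: the barrier in electronic energy above the separated molecules at B3LYP-D3(BJ)/def2-SVP in the gas phase for the methyl member, 21.2 kcal/mol, is higher than that for the trifluoromethyl member, 18.6 kcal/mol.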